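Let us look at what the board holds before we say anything about energies: `C/[N+:5]([O-:8])=[CH:4]/c1ccc(Cl)cc1.FC(F)[C:1]#[CH:9]>>C[N:5]1[O:8][CH:9]=[C:1](C(F)F)[C@@H:4]1c1ccc(Cl)cc1`. On the left, N5 carries a methyl group and O8, and a double bond joins it to C4. N5 has the formal positive charge and O8 the formal negative charge. C4 bears one hydrogen and a phenyl ring with chlorine in the para position. In the second molecule, a triple bond joins C1 and C9: C1 bears the difluoromethyl group, and C9 bears a hydrogen. The product as drawn holds a five-membered ring. Two bonds form, C4-C1 and O8-C9.

As drawn, from left to right, this step is a 1,3-dipolar cycloaddition of a nitrone to an alkyne.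

Our structures all come from one optimisation: the saddle point and the minima on both sides were optimised at B3LYP-D3(BJ)/def2-SVP in the gas phase. Every other level on the board today is a single point on those structures. How high is the barrier, then, and how far does the number differ from one level to the next? What does the reaction energy come to at each level?

Unless something else is named, barriers are counted from the separated molecules and given in electronic energy, in the gas phase, at B3LYP-D3(BJ)/def2-SVP. We begin with a barrier of 5.8 kcal/mol in electronic energy above the separated molecules at B3LYP-D3(BJ)/def2-SVP in the gas phase. Beside it we write a -50.8 kcal/mol reaction energy in electronic energy between the separate, relaxed molecules of the two sides at B3LYP-D3(BJ)/def2-SVP in the gas phase.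

Next on the board stands B3LYP/def2-SVP. Here the calculation has a barrier of 14.6 kcal/mol in electronic energy above the separated molecules at B3LYP/def2-SVP//B3LYP-D3(BJ)/def2-SVP in the gas phase. For the whole step we write down a -43.3 kcal/mol reaction energy in electronic energy between the separate, relaxed molecules of the two sides at B3LYP/def2-SVP//B3LYP-D3(BJ)/def2-SVP in the gas phase. What is the shift against our starting level? From B3LYP-D3(BJ)/def2-SVP to B3LYP/def2-SVP//B3LYP-D3(BJ)/def2-SVP the barrier, counted from the separated molecules, rises by 8.8 kcal/mol; both barriers are in electronic energy in the gas phase.

Now we take M06-2X/6-311+G(d,p) and M06-2X/def2-TZVP, in that order, one basis set and then the other. The first entry is a barrier of 9.6 kcal/mol in electronic energy above the separated molecules at M06-2X/6-311+G(d,p)//B3LYP-D3(BJ)/def2-SVP in the gas phase. Its partner for the whole step is a -50.8 kcal/mol reaction energy in electronic energy between the separate, relaxed molecules of the two sides at M06-2X/6-311+G(d,p)//B3LYP-D3(BJ)/def2-SVP in the gas phase. Set against the starting level, from B3LYP-D3(BJ)/def2-SVP to M06-2X/6-311+G(d,p)//B3LYP-D3(BJ)/def2-SVP the barrier, counted from the separated molecules, rises by 3.8 kcal/mol; both barriers are in electronic energy in the gas phase.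

With the second basis set, the calculation arrives at a barrier of 12.0 kcal/mol in electronic energy above the separated molecules at M06-2X/def2-TZVP//B3LYP-D3(BJ)/def2-SVP in the gas phase. The step as a whole comes with a -48.8 kcal/mol reaction energy in electronic energy between the separate, relaxed molecules of the two sides at M06-2X/def2-TZVP//B3LYP-D3(BJ)/def2-SVP in the gas phase. Once again we note the shift: from B3LYP-D3(BJ)/def2-SVP to M06-2X/def2-TZVP//B3LYP-D3(BJ)/def2-SVP the barrier, counted from the separated molecules, rises by 6.2 kcal/mol; both barriers are in electronic energy in the gas phase.

One level remains on our list, ωB97M-V/def2-TZVP. On the same structures, it yields a barrier of 10.3 kcal/mol in electronic energy above the separated molecules at ωB97M-V/def2-TZVP//B3LYP-D3(BJ)/def2-SVP in the gas phase. The reaction column gets a -52.0 kcal/mol reaction energy in electronic energy between the separate, relaxed molecules of the two sides at ωB97M-V/def2-TZVP//B3LYP-D3(BJ)/def2-SVP in the gas phase. The last line on the board is the shift for this level: from B3LYP-D3(BJ)/def2-SVP to ωB97M-V/def2-TZVP//B3LYP-D3(BJ)/def2-SVP the barrier, counted from the separated molecules, rises by 4.5 kcal/mol; both barriers are in electronic energy in the gas phase.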